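On seeing the structures, the forecaster pictured a four-centre shift in which the amino nitrogen would move from one carbon to another. The reactant is `[H]/N=[C:2](\[O:1]/[CH:6]=C\C)[NH2:9]`, and the products are `C/C=[CH:6]\[NH2:9]` and `N=[C:2]=[O:1]`. Read off the drawings: N9-C6 forms, C6-O1 breaks and C2-N9 breaks. The reacting atoms C2, O1, C6 and N9 make a ring of four atoms at the saddle point.

What would have to be known to name a barrier? The forecaster reasoned that a four-centre shift of this kind would be orbitally awkward. It reasoned that no cyclic six-electron array would be on hand to help. The forecaster judged the migrating nitrogen to be a poor nucleophile toward the vinyl carbon, and it judged that the vinyl ether bond to be broken would be strong. The forecaster thought that the imine nitrogen and the terminal methyl group would help only slightly. A high barrier was therefore expected.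

And where would the saddle point stand? The forecaster argued that the simultaneous bond changes should keep the transition state balanced, and it guessed a central one. It expected the breaking carbon-oxygen bond to be stretched, and it expected the new nitrogen-carbon contact to be slightly longer still.

Which distances does the saddle point have? The calculation gives 1.84 Å for N9-C6 and 1.81 Å for C6-O1 and 1.47 Å for C2-N9 at the transition state. How far has each bond changed? Before that question can be put, the terms need fixing: charges are IAO charges and bond orders are Wiberg bond orders in the IAO basis, at B3LYP-D3(BJ)/def2-SVP on the data set's geometries. The calculation then gives N9-C6 with a bond order of 0.54 at the transition state and C6-O1 with a bond order of 0.49. On the shares of change: N9-C6 has made 47% of its change in bond order, and C6-O1 has made 51% of its change in bond order. The third bond of the ring is the next to ask about: C2-N9 has made 23% of its change in bond order. Over the set, the three forming and breaking bonds have made 40% of their change in bond order on average.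

How high is the saddle point? An energy needs its convention stated: the level is B3LYP-D3/TZVP in the gas phase and the energies are given in electronic energy, unless something else is named; a barrier is counted from the reactant as the data set optimised it on its own. The energies are the RGD1 data set's own, at B3LYP-D3/TZVP; the set assigned the saddle point to this reaction with a trained classifier and reports no path followed from it at a DFT level; bond orders and charges are ours, at B3LYP-D3(BJ)/def2-SVP on the data set's geometries. The calculation gives a 58.6 kcal/mol barrier in electronic energy at B3LYP-D3/TZVP in the gas phase (above the reactant as the data set optimised it on its own). What lies on the product side? The calculation gives a reaction energy of -2.9 kcal/mol in electronic energy at B3LYP-D3/TZVP in the gas phase (between the molecules of the two sides, each as the data set optimised it on its own). For the way back it gives a 61.5 kcal/mol reverse barrier in electronic energy at B3LYP-D3/TZVP in the gas phase (above the separate products, each as the data set optimised it on its own).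

Now the guesses, one at a time. On the height: the blind forecast of 45.0 kcal/mol for the barrier in electronic energy at B3LYP-D3/TZVP in the gas phase (above the reactant as the data set optimised it on its own) came out 13.6 kcal/mol too low. On the look of the saddle point: the blind forecast that the transition state would be central holds: this is a central transition state. On the new bond: the blind forecast of 2.00 Å for N9-C6 at the transition state came out 0.16 Å too long. On the bond to oxygen: the forecast of 1.95 Å for C6-O1 came out 0.14 Å too long, which counts as a hit.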